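`C[O:9][C@:6]1(CC2CCC2)[N:5]=[N:8]1`

The reacting carbon C6 in `C[O:9][C@:6]1(CC2CCC2)[N:5]=[N:8]1` carries two groups outside its ring: a methoxy group, bonded through O9, and a methylene carbon that links C6 to a cyclobutane ring. C6 is also bonded to two nitrogens, N5 and N8, which are joined to each other by a double bond, so these three atoms form a three-membered ring. The reaction as drawn is `C[O:9][C@:6]1(CC2CCC2)[N:5]=[N:8]1>>C[O:9][C:6]CC1CCC1.[N:5]#[N:8]`. As drawn, from left to right, this step is a loss of dinitrogen from a diazirine to a carbene. The left side holds one molecule and the right side two, `C[O:9][C:6]CC1CCC1` and `[N:5]#[N:8]`, and every species is drawn with zero formal charge. Two bonds break, C6-N5 and C6-N8. N5-N8, drawn double in the ring, is drawn triple in the dinitrogen product, where each nitrogen has its partner as its one neighbour. C6 has four bonds in the reactant and two in the carbene, one to O9 and one to the methylene carbon, and it bears no hydrogen on either side. O9 is the one heteroatom bonded to the carbene carbon.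

No structure was relaxed in a solvent model: each such model acts on the gas-phase geometries as they are; as its zero a barrier has the reactant at its lowest located minimum; one level serves throughout, B3LYP-D3(BJ)/def2-SVP, and the energies are electronic. For this step the calculation gives a barrier of 26.9 kcal/mol in a conductor-like polarizable continuum model of acetonitrile and of 27.2 kcal/mol in the SMD (solvation model based on density) continuum model of acetonitrile, and the shift is +0.3 kcal/mol. In the class as counted, 105 steps, eight of ten shifts lie from +0.1 kcal/mol to +1.0 kcal/mol, around a median of +0.6 kcal/mol; this step, itself counted, lies within that span. As for a further step of this class, add 0.6 kcal/mol to the value in the conductor-like model of acetonitrile, and the result estimates that step's barrier in the SMD model of acetonitrile, plus or minus 0.5 kcal/mol, the span's greatest distance from the median; such a margin leaves each model's own error aside; with 0.5 kcal/mol of margin on 0.6 kcal/mol, eight cases of ten share the sign of the shift, while its size runs from +0.1 kcal/mol to +1.0 kcal/mol. Taking this step as the case, 26.9 kcal/mol plus 0.6 kcal/mol is 27.5 kcal/mol; the barrier computed in the SMD model of acetonitrile is 27.2 kcal/mol, a distance of 0.3 kcal/mol, inside the margin; with nothing added the gap would be the same, 0.3 kcal/mol.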